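Two bonds have to be made in `C1CC1[C:4]#[N+:2][O-:8].C[C:6]#[CH:1]>>C[c:6]1[c:4](C2CC2)[n:2][o:8][cH:1]1`: C4-C6, to the methyl-bearing carbon of the alkyne, and O8-C1, to its terminal carbon. The step drawn here, read from left to right, is a 1,3-dipolar cycloaddition of a nitrile oxide to an alkyne. The nitrile oxide `[O-:8][N+:2]#[C:4]C1CC1` has the chain C4, N2, O8, with a triple bond C4-N2, a formal positive charge on N2 and a formal negative charge on O8; a cyclopropyl ring is attached at C4. The alkyne `[CH:1]#[C:6]C` has its triple bond C6-C1, and C1 carries one hydrogen. In the product `C[c:6]1[cH:1][o:8][n:2][c:4]1C1CC1`, an isoxazole, C4-C6 and O8-C1 close a five-membered ring of C4, N2, O8, C1 and C6, and it is drawn with no formal charges. That drawing has C4-N2 and C6-C1 as double bonds. A solvent model enters by single points alone, on the geometries optimised in the gas phase; barriers are told in electronic energy, at B3LYP-D3(BJ)/def2-SVP; each barrier stands above the separated molecules. This step's barrier is 12.3 kcal/mol in the gas phase and 14.1 kcal/mol in a conductor-like polarizable continuum model of acetonitrile, and the shift is +1.8 kcal/mol. Looking at all 285 counted steps of this class, the median of the shifts is +2.0 kcal/mol, and +1.1 kcal/mol to +2.9 kcal/mol is the span of eight in ten; this step, itself counted, lies within that span. Turning to a further step of this class, the estimate of the barrier in the conductor-like model of acetonitrile is the value in the gas phase plus 2.0 kcal/mol; the margin on that is 0.9 kcal/mol, the farthest that the span runs from its median; that margin is on the change of medium alone. On the present step 12.3 kcal/mol plus 2.0 kcal/mol comes out at 14.3 kcal/mol, beside 14.1 kcal/mol computed in the conductor-like model of acetonitrile, so that 0.2 kcal/mol lies between the two, inside the margin; had nothing been added, 1.8 kcal/mol would lie between the two.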